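The groups beside the reacting atoms can be read straight off the reaction as drawn: `C/[N+:8]([CH2-:4])=[CH:6]\C#N.CC(=O)O[CH:5]=[CH2:1]>>CC(=O)O[C@@H:5]1[C@H:6](C#N)[N:8](C)[CH2:4][CH2:1]1`. As drawn, from left to right, this step is a 1,3-dipolar cycloaddition of an azomethine ylide to an alkene.

The ylide has three carbons on its nitrogen, N8, which carries the formal plus charge. One is a methyl group, which stays on N8 and takes no part in the bond changes. Another is C4, a bare methylene end with two hydrogens and the formal minus charge. A third is C6, joined to N8 by a drawn double bond; C6 holds one hydrogen and a cyano group. The two carbon ends of the ylide are therefore different: one has a substituent, the other has none.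

The alkene is vinyl acetate. Its C5 carries one hydrogen and the oxygen of the acetate group, and its C1 is a plain methylene end with two hydrogens.

The atoms pair up as follows. The new bond C6-C5 forms between the carbon with the cyano group and the carbon with the acetate oxygen, and the new bond C4-C1 forms between the two methylene ends. In the same step C5-C1 drops to a single bond, and so does C6-N8. The transition state has the endo shape.

What is new in the product is a five-membered ring of N8, C4, C1, C5 and C6, with both formal charges gone: N8 is a neutral amine nitrogen bearing its methyl group, C4 and C1 are ring methylenes, and C6 and C5 bear the cyano group and the acetate oxygen, each with one hydrogen and a defined configuration as drawn.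

Counted from the complex of the two partners: electronic energies, gas phase, geometries from B3LYP-D3(BJ)/def2-SVP throughout. The two molecules first bind to a complex that lies 2.5 kcal/mol below them at B3LYP/def2-SVP; from the separated molecules the saddle point stands at 6.8 kcal/mol: the barriers here count from the complex, where the climb starts. Keep basis-set superposition in mind: with a double-zeta basis, partners that sit close use each other's basis functions, so the complex and the saddle point both come out a few kcal/mol too low relative to the separated molecules. -2.6 kcal/mol: by so much this step's barrier moves from B3LYP/def2-SVP, 9.3 kcal/mol, to B3LYP-D3(BJ)/def2-SVP, 6.7 kcal/mol. The class's own record, 308 steps computed alike: a median move of -2.1 kcal/mol, eight of ten from -3.2 kcal/mol to -1.3 kcal/mol: this step lies inside that span. A next step of this class computed alike: its barrier at B3LYP/def2-SVP plus the class's median, give or take 1.1 kcal/mol, is what to expect at B3LYP-D3(BJ)/def2-SVP: it held in eight of ten or more of these steps. This step's own sum, 7.2 kcal/mol, misses its barrier at B3LYP-D3(BJ)/def2-SVP by 0.5 kcal/mol: within the allowance; without the median added the miss is 2.6 kcal/mol; this step is itself among the 308 steps counted.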